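Which bonds does the step `N#Cc1ccc([C@H:9]([F:2])[CH2:4][SiH3:3])cc1>>N#Cc1ccc([CH:9]=[CH2:4])cc1.[F:2][SiH3:3]` make and break, and what stands at its reacting atoms? Si3-F2 has to be made, and Si3-C4 and C9-F2 have to be broken. The step drawn here, read from left to right, is a four-centre beta-elimination of a 2-substituted ethylsilane. The reactant is a benzonitrile: a benzene ring with a cyano group at one position and, para to it, a two-carbon chain. C9 is the chain carbon bound to the ring, and it is a stereocentre as drawn, with four different partners: the ring, F2, one hydrogen and C4. C4 is a methylene carbon between C9 and the silyl group. Along the chain the reacting atoms run F2, C9, C4, Si3. The product side holds two separate molecules, and all the species on both sides are neutral as drawn. One product is para-cyanostyrene, where C4-C9 rises to a double bond. In its vinyl group C9 has three neighbours, the ring, C4 and its hydrogen, and C4 is a terminal methylene carbon. The other product is fluorosilane. Si3 has four neighbours on each side: C4 and three hydrogens in the reactant, F2 and three hydrogens in the fluorosilane. Reaction energies are differences between the separate, relaxed molecules of the two sides; electronic energies in the gas phase are used throughout; both levels are run on one set of geometries, from B3LYP-D3(BJ)/def2-SVP. From M06-2X/def2-TZVP to ωB97M-V/def2-TZVP this step's reaction energy goes from -16.6 kcal/mol to -14.5 kcal/mol, a shift of +2.1 kcal/mol. Over 158 counted steps of this class, the shift has a median of +1.1 kcal/mol, eight of ten from +0.2 kcal/mol to +2.1 kcal/mol; this step is among those counted and lies at the upper end of that span. As to a further step of the class, its reaction energy at M06-2X/def2-TZVP plus 1.1 kcal/mol stands for the one at ωB97M-V/def2-TZVP, allowing 1.0 kcal/mol, as far as that span reaches from the median; the margin tells how well the one level can stand in for the other in this class, not how accurate either is. Worked on this step, -16.6 kcal/mol plus 1.1 kcal/mol makes -15.5 kcal/mol; the calculation at ωB97M-V/def2-TZVP has -14.5 kcal/mol, a gap of 1.0 kcal/mol, inside the margin.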